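`c1cc([C:2]([CH:4]=[C:8]=[O:6])=[O:9])ccn1.C[C:5]#[CH:1]>>C[c:5]1[c:8](=[O:6])[cH:4][c:2](-c2ccncc2)[o:9][cH:1]1`

`CC[C:2](=[O:9])[CH:4]=[C:8]=[O:6].C[C:5]#[CH:1]>>CC[c:2]1[o:9][cH:1][c:5](C)[c:8](=[O:6])[cH:4]1`

Taken from left to right as drawn, each of the two reactions is a [4+2] cycloaddition of an alpha-oxoketene with an alkyne to a 4H-pyran-4-one.

The single change between the two structures is the group on C2: the 4-pyridyl member carries a 4-pyridyl ring there, the ethyl member an ethyl group. The left-hand side of each reaction holds two molecules. One is the alpha-oxoketene, in which C2 bears the carbonyl oxygen O9 and is singly bonded to C4, while C4 is doubly bonded to C8 and C8 doubly bonded to O6. The other is the alkyne, with the triple bond C1-C5, a hydrogen on C1 and a methyl group on C5. The right-hand side holds one molecule, a six-membered ring of C2, O9, C1, C5, C8 and C4, with O6 as a carbonyl oxygen on C8. Two bonds form in both reactions: O9-C1 and C8-C5. No bond is lost entirely. The double bond O9-C2 drops to a single bond, as does the double bond C4-C8; the triple bond C1-C5 becomes a double bond, and C2-C4 rises to a double bond. On both sides the changed group sits directly on C2, one of the atoms whose bonds change.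

The same structures, optimised at B3LYP-D3(BJ)/def2-SVP, are used for both kinds of energy, and the harmonic frequencies come from that level; what is compared throughout is the reaction energy at B3LYP-D3(BJ)/def2-SVP in the gas phase; one definition serves both members: right-hand side less left-hand side, taken between the separate, relaxed molecules of the two sides; lower means more negative or less positive, and a lower member is named only where the two differ by more than 1.0 kcal/mol; the conditions behind a free energy are an ideal gas at 1 atm for each molecule, and 298.15 K; two molecules end as one in both reactions: translation and rotation are given up for vibration, a loss of entropy that the free energy counts and the electronic energy does not. The 4-pyridyl member has a reaction energy of -63.1 kcal/mol in electronic energy, the ethyl member one of -62.2 kcal/mol: too close to call, the difference being 0.9 kcal/mol. The reaction energies in free energy are -44.6 kcal/mol (the 4-pyridyl member) and -43.3 kcal/mol (the ethyl member): the 4-pyridyl member is lower in reaction energy by 1.3 kcal/mol. On paper, the ethyl member's reaction forwards and the 4-pyridyl member's backwards add up to an exchange, whose energy is the ethyl member's reaction energy less the 4-pyridyl member's. The shifts from electronic energy to free energy are +18.5 kcal/mol (the 4-pyridyl member) and +18.9 kcal/mol (the ethyl member): the difference goes from +0.9 kcal/mol to +1.3 kcal/mol, a change of 0.4 kcal/mol. Within the class (335 counted pairs from 231 reactions), the median shift of a reaction energy is 18.8 kcal/mol in size, the median change of a difference 0.5 kcal/mol; eight in ten differences change by 1.1 kcal/mol or less; for the 218 pairs that can be ranked in electronic energy, the ranking in free energy is the same in 202, reversed in none and too close to call in 16; this pair was itself counted for the class. For one more pair from the class, carry the difference in electronic energy over unchanged; eight times out of ten the difference in free energy lies within 1.1 kcal/mol of that; the lower member stays the lower in 202 of 218 pairs that can be ranked; one reaction energy alone shifts by 18.8 kcal/mol in the median, at least double the 0.5 kcal/mol of a difference; agreement between the two settings is counted; the accuracy of the harmonic treatment is a separate matter. In this pair the difference changes by 0.4 kcal/mol, within the rule's 1.1 kcal/mol; the call is too close in electronic energy; in free energy the lower reaction energy belongs to the 4-pyridyl member.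

How often such an estimate holds was counted on some computed cases of the class; for further cases it may hold less often.

The electronic reaction energies are better taken from ωB97M-V/def2-TZVP, which on the same geometries gives -56.1 kcal/mol for the 4-pyridyl member and -55.8 kcal/mol for the ethyl member.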